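In `C[N-:9][N+:3]#[C:8]C(F)(F)F.CCC[C:1]#[N:7]>>CCC[c:1]1[n:9](C)[n:3][c:8](C(F)(F)F)[n:7]1` two bonds have to be made, C8-N7 and N9-C1, and no bond has to be broken outright. The step drawn here, read from left to right, is a 1,3-dipolar cycloaddition of a nitrile imine to a nitrile.

The nitrile imine, `C[N-:9][N+:3]#[C:8]C(F)(F)F`, offers a chain of three reacting atoms: N9, N3 and C8. N9 carries a methyl group and the negative formal charge. N3, the middle atom of the chain, carries the positive formal charge and has no substituent. C8 carries the trifluoromethyl group and is drawn with a triple bond to N3. The nitrile, `CCC[C:1]#[N:7]`, offers two reacting atoms: C1, which bears a propyl group, and N7, which has no substituent and is joined to C1 by a triple bond as drawn. Neither reactant contains a ring.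

The pairing of the ends is fixed by the labels. The carbon end of the chain, C8, is joined to the nitrile nitrogen, N7, and the nitrogen end of the chain, N9, is joined to the nitrile carbon, C1. At the saddle point the reacting atoms N9, N3, C8, N7 and C1 form a ring of five atoms.

In the product, `CCC[c:1]1[n:7][c:8](C(F)(F)F)[n:3][n:9]1C`, the new bonds C8-N7 and N9-C1 close a five-membered ring, which holds three nitrogen atoms and two carbon atoms. N3 and N9 remain bonded to each other in this ring. N9 now has three ring or substituent neighbours: N3, C1 and its methyl group. The product is drawn with no formal charges.

Barriers from the separated molecules, in electronic energy, in the gas phase, on geometries optimised at B3LYP-D3(BJ)/def2-SVP. The barrier of this step: 10.9 kcal/mol at M06-2X/def2-TZVP; 8.5 kcal/mol at ωB97M-V/def2-TZVP; the move, -2.4 kcal/mol. Eight of ten of the 32 steps of its class computed alike show a move between -2.3 kcal/mol and -1.3 kcal/mol, with a median of -1.9 kcal/mol: this step lies under the lower end of that span. What to allow for on a next step of this class computed alike: 0.6 kcal/mol around the barrier at M06-2X/def2-TZVP with the class's median added, as in eight of ten or more of these steps. For this step too the sum came within the allowance: 9.0 kcal/mol, 0.5 kcal/mol from its barrier at ωB97M-V/def2-TZVP; the allowance is the longer of the span's two sides, so a step beyond the span's nearer end can still lie within the allowance; with nothing added the two barriers lie 2.4 kcal/mol apart; this step is itself among the 32 steps counted.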